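A: Start at the reactant end, with every bond still as drawn. The reactant is `[H]/N=[CH:9]/[C@:3]1(C)C[N-:4][O+]=[CH:7]1`. It is a five-membered ring holding a positively charged oxygen next to the negatively charged N4. The carbon C3 carries four carbon neighbours: a methyl group, the ring methylene, the ring carbon C7 and the imine carbon C9 outside the ring.

B: And the product?

A: `[H]/N=[CH:9]/[N:4]1C[C:3](C)=[CH:7]O1`. The ring is still five-membered, but the imine carbon now hangs on nitrogen. Written out whole: `[H]/N=[CH:9]/[C@:3]1(C)C[N-:4][O+]=[CH:7]1>>[H]/N=[CH:9]/[N:4]1C[C:3](C)=[CH:7]O1`.

B: Then name the bonds.

A: N4-C9 forms. C3-C9 breaks. C3-C7 rises to a double bond, the bond from C7 to oxygen drops to a single bond, and the formal charges on oxygen and nitrogen are gone in the product.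

B: C3 and N4 are not neighbours. The methylene carbon lies between them.

A: Yes, so the migrating carbon bridges across that methylene. At the transition state the reacting atoms form a ring of four atoms.

B: What is open, then? I see three questions. Where on the path does the transition state lie? Do the bonds change in one go or with a pause between? How high is the barrier?

A: Two conventions before any number. In what follows, by bond order is meant the Wiberg bond order in the IAO basis. Also, the level is B3LYP-D3(BJ)/def2-SVP in the gas phase and the energies are given in electronic energy, unless something else is named; a barrier is counted from the minimum at the reactant end of the path.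

B: Begin where the stretch of bond change opens. How do C9 and its two partners stand there?

A: In the calculation, at 1% of the stretch of the path in which the bonds change the electronic energy at B3LYP-D3(BJ)/def2-SVP in the gas phase is 10.8 kcal/mol above the minimum at the reactant end of the path, with N4-C9 at 2.51 Å (bond order 0.07), C3-C9 at 1.58 Å (0.89).

B: Now the top of the path. Where is it?

A: On that, the transition state comes at 36% of the stretch of the path in which the bonds change. Also, judged by how far the bond changes have come, the transition state is early.

B: And the molecule at that place?

A: The optimised saddle point answers that: at 36% of the stretch of the path in which the bonds change the electronic energy at B3LYP-D3(BJ)/def2-SVP in the gas phase is 24.7 kcal/mol above the minimum at the reactant end of the path, with N4-C9 at 2.07 Å (bond order 0.41), C3-C9 at 1.91 Å (0.53).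

B: I want each bond's own midpoint.

A: For the bond to nitrogen, N4-C9 reaches half of its change at 47% of the stretch of the path in which the bonds change. For the bond to carbon, C3-C9 reaches half of its change at 39% of that stretch.

B: Is there a pause anywhere along the way?

A: Along the path the bonds change in one stage.

B: Then the height.

A: The path's own level gives a 24.7 kcal/mol barrier in electronic energy above the minimum at the reactant end of the path at B3LYP-D3(BJ)/def2-SVP in the gas phase. A single-point energy on the same geometries gives a 21.3 kcal/mol barrier in electronic energy above the minimum at the reactant end of the path at ωB97M-V/def2-TZVP//B3LYP-D3(BJ)/def2-SVP in the gas phase.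

B: Last, the product end. Look at C9 once more, at its distance to N4 and to C3, and at the energy.

A: Computed there, at 98% of the stretch of the path in which the bonds change the electronic energy at B3LYP-D3(BJ)/def2-SVP in the gas phase is 24.0 kcal/mol below the minimum at the reactant end of the path, with N4-C9 at 1.44 Å (bond order 1.04), C3-C9 at 2.60 Å (0.02).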